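Two new bonds have to be made in `C/[N+:3]([O-:2])=[CH:9]/C1CC1.c1coc(C[C:5]#[CH:6])n1>>C[N:3]1[O:2][CH:6]=[C:5](Cc2ncco2)[C@H:9]1C1CC1`: C9-C5 and O2-C6. C9 is the carbon of the carbon-nitrogen double bond in the left-hand molecule, and it carries the cyclopropyl ring. N3 bears the methyl group and a formal positive charge, and O2 bears a formal negative charge. In the other molecule, C6 is the terminal alkyne carbon, and C5 is the inner one, joined through a methylene link to the oxazole ring. Nothing has to break outright. C9-N3 drops to a single bond, and C5-C6 is drawn triple on the left and double on the right. As drawn, from left to right, this step is a 1,3-dipolar cycloaddition of a nitrone to an alkyne.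

What structures does everything here rest on? The saddle point and the minima on both sides were optimised at B3LYP-D3(BJ)/def2-SVP in the gas phase. At the saddle point, the reacting atoms C9, C5, C6, O2 and N3 form a ring of five atoms. Each other level below is a single point on these structures. That leaves three open questions: how high is the barrier, what does each level give for it, and how far does each value stand from that of the geometry's own level?

How high is the barrier at the level that found the saddle point? Unless the sentence names something else, read every energy as electronic energy at B3LYP-D3(BJ)/def2-SVP in the gas phase and every barrier as measured from the separated molecules. The calculation arrives at a barrier that comes to 5.6 kcal/mol in electronic energy above the separated molecules at B3LYP-D3(BJ)/def2-SVP in the gas phase.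

What do the single points give for this saddle point? Taking one level after another, the calculation yields a barrier that comes to 16.0 kcal/mol in electronic energy above the separated molecules at B3LYP/6-31G(d)//B3LYP-D3(BJ)/def2-SVP in the gas phase. Next stands a barrier that comes to 5.1 kcal/mol in electronic energy above the separated molecules at B3LYP-D3(BJ)/6-31G(d)//B3LYP-D3(BJ)/def2-SVP in the gas phase. The third single point brings a barrier that comes to 7.3 kcal/mol in electronic energy above the separated molecules at M06-2X/6-31G(d)//B3LYP-D3(BJ)/def2-SVP in the gas phase. The final level, which also has a different basis set, ends on a barrier that comes to 12.0 kcal/mol in electronic energy above the separated molecules at ωB97X-D/6-311+G(d,p)//B3LYP-D3(BJ)/def2-SVP in the gas phase.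

What separates the two sides of the reaction as a whole? The geometry's own level gives a -51.7 kcal/mol reaction energy in electronic energy between the separate, relaxed molecules of the two sides at B3LYP-D3(BJ)/def2-SVP in the gas phase. The single points, in the same sequence, start with a -44.1 kcal/mol reaction energy in electronic energy between the separate, relaxed molecules of the two sides at B3LYP/6-31G(d)//B3LYP-D3(BJ)/def2-SVP in the gas phase. Next comes a -53.0 kcal/mol reaction energy in electronic energy between the separate, relaxed molecules of the two sides at B3LYP-D3(BJ)/6-31G(d)//B3LYP-D3(BJ)/def2-SVP in the gas phase. The third entry is a -56.6 kcal/mol reaction energy in electronic energy between the separate, relaxed molecules of the two sides at M06-2X/6-31G(d)//B3LYP-D3(BJ)/def2-SVP in the gas phase. The final level yields a -50.1 kcal/mol reaction energy in electronic energy between the separate, relaxed molecules of the two sides at ωB97X-D/6-311+G(d,p)//B3LYP-D3(BJ)/def2-SVP in the gas phase.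

How far does each barrier stand from the one at the geometry's own level? Beginning again with the first single point, in electronic energy in the gas phase, the change from B3LYP-D3(BJ)/def2-SVP to B3LYP/6-31G(d)//B3LYP-D3(BJ)/def2-SVP raises the barrier, counted from the separated molecules, by 10.4 kcal/mol. For the second, in electronic energy in the gas phase, the change from B3LYP-D3(BJ)/def2-SVP to B3LYP-D3(BJ)/6-31G(d)//B3LYP-D3(BJ)/def2-SVP moves the barrier, counted from the separated molecules, by 0.5 kcal/mol: the two values count as about the same. For the third, in electronic energy in the gas phase, the change from B3LYP-D3(BJ)/def2-SVP to M06-2X/6-31G(d)//B3LYP-D3(BJ)/def2-SVP raises the barrier, counted from the separated molecules, by 1.7 kcal/mol. Finally, in electronic energy in the gas phase, the change from B3LYP-D3(BJ)/def2-SVP to ωB97X-D/6-311+G(d,p)//B3LYP-D3(BJ)/def2-SVP raises the barrier, counted from the separated molecules, by 6.4 kcal/mol.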